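Let us put the step on the board and read it slowly: `Fc1ccccc1[C:8](=[O:3])[CH2:6][B:2]1OCCCO1>>Fc1ccccc1[C:8]([O:3][B:2]1OCCCO1)=[CH2:6]`. On the left, C8 carries the ortho-fluorophenyl group and is double-bonded to O3. Its other neighbour is the methylene carbon C6. C6 carries B2, and B2 is bound to the two oxygens of a ring. On the right, B2 sits on O3 and C6 has become a methylene end, double-bonded to C8. So B2-O3 forms and B2-C6 breaks; C8-O3 drops to a single bond and C6-C8 rises to a double bond.

As drawn, from left to right, this step is a 1,3-shift of boron from carbon to oxygen in an alpha-boryl ketone.

What might we look for, going by the drawing alone? From the structures one would expect O3 to swing toward the empty orbital on B2. The forecaster reasoned that the electrons of B2-C6 would then flow into C6-C8 to make the new double bond. It concluded that B2-O3 would change ahead of B2-C6. The forecaster pictured the whole process as one motion through a single saddle, with no plateau on the way. The forecaster argued that a boron-oxygen bond would be much stronger than a boron-carbon bond; it inferred that the step would release energy and that the transition state would be early. The forecaster reasoned that the two ring oxygens on B2 would damp its hunger for O3 and raise the barrier somewhat. It judged that the ortho-fluorophenyl group on C8 would have little net effect.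

Now we turn to the calculation. The setting, unless another is named: electronic energy, B3LYP-D3(BJ)/def2-SVP, the gas phase, with a barrier measured from the minimum at the reactant end of the path. The bond orders are of Wiberg's kind, in the IAO basis.

We walk along the path from the reactant end. Where does the transition state lie? The transition state lies at 49% of the stretch of the path in which the bonds change. At that point we watch B2-O3 and B2-C6. The point at 49% of the stretch of the path in which the bonds change has an electronic energy at B3LYP-D3(BJ)/def2-SVP in the gas phase of 26.9 kcal/mol above the minimum at the reactant end of the path, with 1.57 Å for B2-O3 (bond order 0.65), 1.87 Å for B2-C6 (0.51).

How high is the climb? The calculation gives a barrier of 25.6 kcal/mol at ωB97M-V/def2-TZVP//B3LYP-D3(BJ)/def2-SVP in the gas phase, in electronic energy, above the minimum at the reactant end of the path. Beside it stands a barrier of 26.9 kcal/mol at B3LYP-D3(BJ)/def2-SVP in the gas phase, in electronic energy, above the minimum at the reactant end of the path. The blind forecast of 20.0 kcal/mol for the barrier in electronic energy above the minimum at the reactant end of the path at B3LYP-D3(BJ)/def2-SVP in the gas phase came out 6.9 kcal/mol too low.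

Now the position of the saddle. The blind forecast that the transition state would be early does not hold: judged by how far the bond changes have come at the transition state, 53% on average (under 40% early, over 60% late), the transition state is central; the per cent of the stretch says where it lies on the way, which is another measure.

And the sequence of the two boron bonds? B2-O3 has made half of its change by 42% of the stretch of the path in which the bonds change. B2-C6 has made half of its change by 51% of that stretch. The blind forecast that B2-O3 would change before B2-C6 along the path has the numbers leaning in its favour: they put B2-O3 ahead, though not by enough on every measure for a firm call.

As for the shape of the path, the forecast that the path would run in one stage holds: the path runs in one stage.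

We stay with B2-O3 and B2-C6 on the other side of the saddle. The point at 99% of the stretch of the path in which the bonds change has an electronic energy at B3LYP-D3(BJ)/def2-SVP in the gas phase of 0.1 kcal/mol above the minimum at the reactant end of the path, with 1.39 Å for B2-O3 (bond order 0.97), 2.60 Å for B2-C6 (0.03). The point at 99% of that stretch is not the path's end: its energy stands 11.1 kcal/mol above the minimum at the product end of the path. The step has a reaction energy of -11.0 kcal/mol at B3LYP-D3(BJ)/def2-SVP in the gas phase, in electronic energy, between the minima at the two ends of the path.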